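What could the forecaster see, and what was hidden from it? It saw two drawn molecules, `C[CH:8]=[C:4]=O` and `N[C:5](=[O:3])O`, and the product `C[C@H:8]1[C:4](=O)[O:3][C@@:5]1(N)O`, a ring of four atoms with a methyl group, an amino group and a hydroxy group on it. It was told which bonds change: C8-C5 forms and C4-O3 forms. It saw no energy, no length and no optimised geometry. To fix names, partner A is `C[CH:8]=[C:4]=O`, which bears C4 and C8, and partner B is `N[C:5](=[O:3])O`, which bears O3 and C5.

How did it get from the drawings to a geometry? The forecaster reasoned that C4 would be the electrophilic site of the cumulated system. It thought that O3 would be the nucleophile, since the amino and hydroxy groups should feed electrons into the carbonyl group. The forecaster argued that the same two groups should make C5 a poorer electrophile, and it judged that C8 would be only a weak nucleophile. It therefore expected the carbon-oxygen contact to be the shorter of the two at the saddle point and the carbon-carbon contact to be the longer one.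

How did it get to an energy? The forecaster reasoned that the carbonyl pi bond would be costly to give up, and that the amide-like character of that carbonyl should add to the cost. It also expected the absence of a surrounding medium to leave a polarised saddle point without support. As to position, the forecaster thought that one bond would be further on and the other further back, so that the saddle point should be central.

What has to be known now is the geometry itself. The reacting atoms form a ring of four atoms at the saddle point, and the optimised structure there has C8-C5 at 2.22 Å at the transition state. The forecast of 2.25 Å for C8-C5 came out 0.03 Å too long, which counts as a hit. What about the other contact? The same structure shows C4-O3 at 1.53 Å. For this bond, the forecast of 1.85 Å for C4-O3 came out 0.32 Å too long.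

A length alone does not say how much of a bond is there, and a second measure is needed; by bond order is meant the Wiberg bond order in the IAO basis, by charge the IAO charge, at B3LYP-D3(BJ)/def2-SVP. On that measure, C8-C5 has made 36% of its change in bond order at the transition state, and C4-O3 has made 68% of its change in bond order. Where does this place the pair as a whole? On average the two forming bonds stand at 52% of their change in bond order. On the question of position, the blind forecast that the transition state would be central holds: the saddle point is central.

What remains is the height of the climb, and a height needs a convention: energies are given in electronic energy at M06-2X/def2-TZVP//B3LYP-D3(BJ)/def2-SVP in the gas phase, unless something else is named, and a barrier is counted from the separated molecules. How does the choice of functional bear on it? The geometry's own method yields a 27.7 kcal/mol barrier in electronic energy above the separated molecules at B3LYP-D3(BJ)/def2-SVP in the gas phase. A second functional returns a 31.7 kcal/mol barrier in electronic energy above the separated molecules at ωB97M-V/def2-TZVP//B3LYP-D3(BJ)/def2-SVP in the gas phase. The calculation finally arrives at a 32.1 kcal/mol barrier in electronic energy above the separated molecules at M06-2X/def2-TZVP//B3LYP-D3(BJ)/def2-SVP in the gas phase. Against that value, the blind forecast of 34.0 kcal/mol for the barrier in electronic energy above the separated molecules at M06-2X/def2-TZVP//B3LYP-D3(BJ)/def2-SVP in the gas phase came out 1.9 kcal/mol too high, which counts as a hit.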